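`Cn1c(SC)[n:4][c:7](-[c:3]2[cH:5]ccc(O)[c:1]2[OH:6])[c:2]([C:8]#N)c1=O`

You asked how the two rings of this molecule get past each other. Walk in from the methylthio group: the ring carbon holding it sits between N4 and a methylated nitrogen, and from that nitrogen the path runs over the carbonyl carbon to C2 and on to C7, with N4 completing the ring. From C7, the bond C3-C7 leads out to a benzene ring, the part that swings. What happens here is the passage of two linked aromatic rings through one plane. Around C3-C7, C2 bears a cyano group, N4 is bare, C1 bears a hydroxy group and C5 bears a hydrogen. Going through the plane brings C1 past N4 and C5 past C2. The origin of both energies and geometries is OrbMol v2, which is a neural network potential.

The forecaster, with only the drawing and the motion in hand, began at the hydroxyl on C1, reasoning that H6 pointed at the lone pair of N4 and closed a hydrogen-bonded ring. That bond, the forecaster judged, drew help from conjugation between the rings and from the neighbouring hydroxyl, which donated weakly to the oxygen on C1 and made that group a better donor. On the other edge, H5 faced C2, and although the cyano group was slim, its carbon C8 lay near H5 in the coplanar form and gave a mild repulsion. Strong attraction set against a mild clash suggested a shallow double well, with the start only slightly twisted, enough for H5 to clear C8 while the hydrogen bond stayed almost intact. Passing through the flat form kept that bond and gained conjugation, the forecaster argued, and small in-plane bending of the cyano group and widening of angles could relieve the compression between H5 and C8. The forecast was therefore a very small barrier, nothing like the large cost of breaking the hydrogen bond at a perpendicular geometry.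

Now the calculation. The potential aims to copy ωB97M-V in def2-TZVPD. At the outset the twist of one ring against the other is about 30°, at the top 0°, at the finish about 30°. For the twist at the start the guess came to 20°, about 10° too narrow. The torsion C1-C3-C7-C2 measures 180° at the top. Where C1 passes N4, the nearest approach is H6···N4 at 1.65 Å. At the top, where C5 meets C2, H5···C8 is down to 2.18 Å. C3-C7 keeps the value 1.48 Å from start to end, and the angle C3-C7-N4 stays at 115° throughout. Values are gas-phase electronic energy, counted from the starting form. The path then makes a climb of 1.6 kcal/mol to the saddle point. A single starting conformer underlies the barrier. For the barrier the forecast stood at 0.5 kcal/mol, 1.1 kcal/mol too low. End minus start is 0.0 kcal/mol, too little to call one the lower. A second flat form, C1 beside C2, was left out.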